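I start at the reactant end of the path, with the structures on the table. The reaction as drawn is `CCC[C:7]#[N+:3][N-:4][C:1](C)=[CH2:8]>>CCC[C:7]1=[N:3][N:4]=[C:1](C)[CH2:8]1`.

I read the left side atom by atom. C7 carries a propyl chain. C7 has a triple bond to N3. N3 bears the positive formal charge and N4 bears the negative one. N4 is bonded to C1. C1 carries a methyl group and has a double bond to C8, a methylene end. The chain of heavy atoms runs C7, N3, N4, C1, C8. So a bond between C7 and C8 closes a ring.

Now the right side. The product holds a five-membered ring and no formal charges. C7 still carries the propyl chain, and C1 still carries the methyl group. C8 now sits between C7 and C1 as a ring methylene. C7-C8 is the new bond. It is the one bond that forms, and no bond breaks. C7-N3 is drawn triple on the left and double on the right. N4-C1 rises to a double bond. C1-C8 drops to a single bond. N4-N3 is drawn single on both sides.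

The step drawn here, read from left to right, is a 1,5-electrocyclisation of an N-vinyl nitrile imine.

I fix my terms here. Energies are given in electronic energy at B3LYP-D3(BJ)/def2-SVP in the gas phase, unless something else is named, and a barrier is counted from the minimum at the reactant end of the path. Also, bond orders are Wiberg bond orders in the IAO basis. One plain statement on the course of the step comes next. Along the path the bonds change in one stage.

I look at C7 and C8, the two atoms of the new bond. At 3% of the stretch of the path in which the bonds change the electronic energy at B3LYP-D3(BJ)/def2-SVP in the gas phase is 13.2 kcal/mol above the minimum at the reactant end of the path, with C7-C8 at 2.68 Å (bond order 0.14).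

Where does the transition state lie? The transition state comes at 31% of the stretch of the path in which the bonds change.

How high is that saddle point? Its climb comes out as a barrier of 17.5 kcal/mol in electronic energy above the minimum at the reactant end of the path at B3LYP-D3(BJ)/def2-SVP in the gas phase. The second level gives a barrier of 14.2 kcal/mol in electronic energy above the minimum at the reactant end of the path at ωB97M-V/def2-TZVP//B3LYP-D3(BJ)/def2-SVP in the gas phase.

How far has the bond change come at the saddle point? Judged by how far the bond change has come at the transition state, 26% (under 40% early, over 60% late), the transition state is early; the per cent of the stretch says where it lies on the way, which is another measure.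

I go on along the path with my eye on C7-C8. Where does C7-C8 pass the middle of its change? C7-C8 reaches half of its change at 49% of the stretch of the path in which the bonds change. I stay with C7 and C8 at this stretch of the path. At 48% of the stretch of the path in which the bonds change the electronic energy at B3LYP-D3(BJ)/def2-SVP in the gas phase is 14.0 kcal/mol above the minimum at the reactant end of the path, with C7-C8 at 2.21 Å (bond order 0.54). At 48% of that stretch the path is not yet at its end: the energy there lies 52.9 kcal/mol above the minimum at the product end of the path. The drawn step has a reaction energy of -38.9 kcal/mol in electronic energy between the minima at the two ends of the path at B3LYP-D3(BJ)/def2-SVP in the gas phase. With the geometries unchanged, a better level, ωB97M-V/def2-TZVP, gives this step a reaction energy of -49.5 kcal/mol.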